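Let us put one reaction on the board, the phenylsulfonyl member: `O=S(=O)(c1ccccc1)[N:1]=[N+:9]=[N-:2].C/[CH:3]=[CH:6]\[N+](=O)[O-]>>C[C@H:3]1[N:2]=[N:9][N:1](S(=O)(=O)c2ccccc2)[C@H:6]1[N+](=O)[O-]`. Look at what sits on the reacting atoms. C6 carries the nitro group and C3 carries a methyl group. On the other partner, N1 carries the phenylsulfonyl group, N2 at the end of the azide carries no group and has a formal negative charge, and N9 sits in the middle, bonded to both, with a formal positive charge.

Two bonds form, N1-C6 and N2-C3. They join the two molecules into a ring of five atoms, N1, N9, N2, C3 and C6, and we can read that ring in the product `C[C@H:3]1[N:2]=[N:9][N:1](S(=O)(=O)c2ccccc2)[C@H:6]1[N+](=O)[O-]`. In the same step C6-C3 drops to a single bond, and N1-N9 drops to a single bond. The nitroalkene `C/C=C\[N+](=O)[O-]` is the same in all four members, and the reacting atoms form a ring of five atoms at the transition state in every one of them.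

What changes is the group on N1, and nothing else. That group stands directly on a reacting atom. We write the other three azides beside the first: `Cc1ccc([N:1]=[N+:9]=[N-:2])cc1`, `C[Si](C)(C)[N:1]=[N+:9]=[N-:2]` and `COc1ccc([N:1]=[N+:9]=[N-:2])cc1`. By the atom bonded to N1 they fall into three groups. In the 4-methylphenyl and 4-methoxyphenyl members N1 is bonded to a carbon of a benzene ring, and the methyl or methoxy group stands at the ring position opposite that carbon. In the phenylsulfonyl member N1 is bonded to sulfur, which also holds two oxygens and the phenyl ring. In the trimethylsilyl member N1 is bonded to silicon, which holds three methyl groups.

The forecaster reasoned from these structures alone. The forecaster reasoned that the nitroalkene would be a strongly electron-poor partner. It reasoned that a group pushing electron density into the azide would help the azide donate to that partner, and that the barrier would then be lower. The forecaster expected that the trimethylsilyl group would give the lowest barrier. It argued that this group would raise the filled orbital of the azide and that it would give up no conjugation as N1 rehybridized. The forecaster expected that the two aryl members would come next. It thought that their rings would lose part of their conjugation with the azide at the transition state. It judged that the methoxy group would donate more strongly than the methyl group, and that the 4-methoxyphenyl member would sit below the 4-methylphenyl member. The forecaster expected that the phenylsulfonyl group would pull density out of the azide, and that this mismatch of two acceptor-bearing partners would give the highest barrier.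

What follows is electronic energy at ωB97M-V/def2-TZVP on geometries from B3LYP-D3(BJ)/def2-SVP in the gas phase, with each barrier counted from the separated molecules, wherever nothing else is named. On the barriers themselves, the blind forecast that the barriers would rise in the order the trimethylsilyl member, the 4-methoxyphenyl member, the 4-methylphenyl member and the phenylsulfonyl member does not hold: in rising order of the barrier in electronic energy above the separated molecules at ωB97M-V/def2-TZVP//B3LYP-D3(BJ)/def2-SVP in the gas phase: the 4-methoxyphenyl member, 17.4 kcal/mol, and the 4-methylphenyl member, 18.1 kcal/mol, about the same; the trimethylsilyl member, 20.1 kcal/mol; the phenylsulfonyl member, 21.7 kcal/mol. Across the series the calculation spans a range of 4.3 kcal/mol between the lowest and the highest value of the barrier in electronic energy above the separated molecules at ωB97M-V/def2-TZVP//B3LYP-D3(BJ)/def2-SVP in the gas phase in the series. Beside that stands a range of 3.3 kcal/mol between the lowest and the highest value of the barrier in electronic energy above the separated molecules at B3LYP-D3(BJ)/def2-SVP in the gas phase in the series.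

Which other quantity moves from member to member? We take the reaction energy to begin with. In rising order of the reaction energy in electronic energy between the separate, relaxed molecules of the two sides at ωB97M-V/def2-TZVP//B3LYP-D3(BJ)/def2-SVP in the gas phase: the 4-methoxyphenyl member, -33.8 kcal/mol, and the 4-methylphenyl member, -33.8 kcal/mol, about the same; the phenylsulfonyl member, -32.1 kcal/mol; the trimethylsilyl member, -30.2 kcal/mol. Does the reaction energy go along with the barrier here?

Among the four members, in four of the five pairs that differ in both, the lower barrier in electronic energy above the separated molecules at ωB97M-V/def2-TZVP//B3LYP-D3(BJ)/def2-SVP in the gas phase goes with the lower reaction energy between the separate, relaxed molecules of the two sides, in the other one with the higher.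

Next we take the two forming bonds. The bond orders are of Wiberg's kind, in the IAO basis, at B3LYP-D3(BJ)/def2-SVP. How far has each bond come at the saddle point? Let us begin with the phenylsulfonyl member. N1-C6 stands at 32% of its change in bond order at the transition state of the phenylsulfonyl member, and N2-C3 stands at 43% of its change in bond order. On average the two forming bonds stand at 38% of their change in bond order, and the transition state of the phenylsulfonyl member is early.

Over to the trimethylsilyl member: N1-C6 stands at 36% of its change in bond order at the transition state of the trimethylsilyl member, and N2-C3 stands at 48% of its change in bond order. On average the two forming bonds stand at 42% of their change in bond order, and the transition state of the trimethylsilyl member is central.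

Now the 4-methylphenyl member: N1-C6 stands at 30% of its change in bond order at the transition state of the 4-methylphenyl member, and N2-C3 stands at 46% of its change in bond order. At the transition state of the 4-methylphenyl member, N1-C6 is less advanced than N2-C3, and the transition state of the 4-methylphenyl member is early.

Then the 4-methoxyphenyl member: N1-C6 stands at 29% of its change in bond order at the transition state of the 4-methoxyphenyl member, and N2-C3 stands at 46% of its change in bond order. N2-C3 is further along than N1-C6 at the transition state of the 4-methoxyphenyl member, and the transition state of the 4-methoxyphenyl member is early.

How evenly do the two bonds change across the four members? In rising order of the synchronicity at the transition state: the 4-methoxyphenyl member, 0.76, and the 4-methylphenyl member, 0.79, about the same; the phenylsulfonyl member, 0.86, and the trimethylsilyl member, 0.86, about the same.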